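The bonds to make and break stand in `C[N+:3]([B-:9](F)(F)[CH2:6][C:5](c1ccc(Br)cc1)=[CH2:2])=[CH2:8]>>C[N:3]([B:9](F)F)[CH2:8][CH2:2][C:5](c1ccc(Br)cc1)=[CH2:6]`: C2-C8 forms, C6-B9 breaks. I read the left side atom by atom. B9 carries two fluorines and C6, and it is bonded to N3. N3 carries a methyl group and a double bond to C8. C6 is joined to C5, and C5 bears the bromophenyl group and a double bond to C2. B9 has a formal minus charge and N3 a formal plus charge. On the right side both charges are gone. The reacting atoms run C2, C5, C6, B9, N3, C8 and back to C2, so they close a ring. The drawn double bonds shift too: C2-C5 drops to a single bond, C5-C6 rises to a double bond, and N3-C8 drops to a single bond. As drawn, from left to right, this step is a transfer of the allyl group from boron to the imine carbon within the adduct of an allylborane with an imine, over a ring of six, giving an aminoborane. At the saddle point, the calculation finds that ring in a boat.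

Now the height. How high is this saddle point? Which kind of energy do I quote for it? From which zero do I count? I commit to one convention: here the level is ωB97M-V/def2-TZVP//B3LYP-D3(BJ)/def2-SVP in the gas phase, energies are told in electronic energy and a barrier is measured from the reactant at its lowest located minimum, save where something else is named. On that footing, the saddle point carries a 16.6 kcal/mol barrier at ωB97M-V/def2-TZVP//B3LYP-D3(BJ)/def2-SVP in the gas phase, in electronic energy, above the reactant at its lowest located minimum.

I take the kinds of energy one at a time. Zero-point energy comes first, with a 16.8 kcal/mol barrier at ωB97M-V/def2-TZVP//B3LYP-D3(BJ)/def2-SVP in the gas phase, in electronic energy with zero-point energy, above the reactant at its lowest located minimum. I check the same shift at the geometry level: at B3LYP-D3(BJ)/def2-SVP in the gas phase, electronic energy with zero-point energy in place of electronic energy moves the barrier, counted from the reactant at its lowest located minimum, by 0.2 kcal/mol: the two values count as about the same. Enthalpy is my next stop, and it gives a 16.1 kcal/mol barrier at ωB97M-V/def2-TZVP//B3LYP-D3(BJ)/def2-SVP in the gas phase, in enthalpy, above the reactant at its lowest located minimum.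

Then free energy. The free energy of activation is the free-energy difference between the saddle point and the reactant, and it is the quantity that enters a rate. The harmonic treatment gives a 19.0 kcal/mol barrier at ωB97M-V/def2-TZVP//B3LYP-D3(BJ)/def2-SVP in the gas phase, in free energy (harmonic, 1 atm), above the reactant at its lowest located minimum. I note the shift as well: at B3LYP-D3(BJ)/def2-SVP in the gas phase, free energy (harmonic, 1 atm) in place of electronic energy raises the barrier, counted from the reactant at its lowest located minimum, by 2.4 kcal/mol. Next I treat the low modes differently, and I get an 18.1 kcal/mol barrier at ωB97M-V/def2-TZVP//B3LYP-D3(BJ)/def2-SVP in the gas phase, in free energy (low modes after Grimme, 1 atm), above the reactant at its lowest located minimum. The standard state is the last switch. The harmonic entry for it is a 19.0 kcal/mol barrier at ωB97M-V/def2-TZVP//B3LYP-D3(BJ)/def2-SVP in the gas phase, in free energy (harmonic, 1 M), above the reactant at its lowest located minimum. Its companion with the low modes is an 18.1 kcal/mol barrier at ωB97M-V/def2-TZVP//B3LYP-D3(BJ)/def2-SVP in the gas phase, in free energy (low modes after Grimme, 1 M), above the reactant at its lowest located minimum.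

Now the zero. One molecule stands at the start of the step, so the count begins on that molecule. The path itself opens at a minimum of its own, and I treat this as a second starting point. From that zero I write down a 15.4 kcal/mol barrier at ωB97M-V/def2-TZVP//B3LYP-D3(BJ)/def2-SVP in the gas phase, in electronic energy, above the minimum at the reactant end of the path.

Where does the step lead? The geometry level reports a reaction energy of -25.5 kcal/mol at B3LYP-D3(BJ)/def2-SVP in the gas phase, in electronic energy, between the minima at the two ends of the path. The step ends with a reaction energy of -25.5 kcal/mol at ωB97M-V/def2-TZVP//B3LYP-D3(BJ)/def2-SVP in the gas phase, in electronic energy, between the minima at the two ends of the path.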